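In the step `C[c:8]1[n:11][cH:9][cH:6][n:1][n:3]1.C[Se][CH:7]=[CH2:2]>>C[Se][C@@H:7]1[C@:8]2(C)[N:11]=[CH:9][C@@H:6]([N:1]=[N:3]2)[CH2:2]1`, a methyl group sits on C8 of the six-membered ring and a hydrogen on C6, while C7 of the alkene carries a selenium atom that bears a methyl group and C2 is a methylene end. As drawn, from left to right, this step is a Diels-Alder reaction of an azine with an alkene. The azine `C[c:8]1[n:11][cH:9][cH:6][n:1][n:3]1` has three ring nitrogens, N1, N3 and N11, and three ring carbons, C6, C8 and C9, with C8 standing between N3 and N11 and C6 standing between N1 and C9. The alkene is `[CH2:2]=[CH:7][Se]C`. The product, `C[Se][C@H:7]1[CH2:2][C@H:6]2[CH:9]=[N:11][C@:8]1(C)[N:3]=[N:1]2`, is a bicyclic molecule with C8 and C6 as its bridgeheads, joined by three bridges of two atoms each: C7 and C2, N11 and C9, N3 and N1. C8-C7 and C6-C2 are the two new bonds, and no link between two atoms is gone. C7-C2 drops to a single bond. N3-N1 rises to a double bond, and N11-C9 rises to a double bond. C8-N3, C8-N11, N1-C6 and C9-C6 are drawn single on the product side. One set of geometries, optimised at B3LYP-D3(BJ)/def2-SVP, serves both levels; each reaction energy is taken between the separate, relaxed molecules of the two sides; the energies are electronic, in the gas phase. For this step the calculation gives a reaction energy of -14.1 kcal/mol at B3LYP-D3(BJ)/def2-SVP and of -8.4 kcal/mol at B3LYP-D3(BJ)/def2-TZVP; that is a shift of +5.7 kcal/mol. Over 586 counted steps of this class, the median shift is +6.0 kcal/mol, with eight of ten between +5.1 kcal/mol and +7.5 kcal/mol; this step is among those counted and lies inside that span. On a further step of the class, the estimate of the reaction energy at B3LYP-D3(BJ)/def2-TZVP is the value at B3LYP-D3(BJ)/def2-SVP plus 6.0 kcal/mol, usually to within 1.5 kcal/mol, as far as that span reaches from the median; such a margin covers the move from one level to the other and says nothing of the error left at the second. Applied to this step, the rule turns -14.1 kcal/mol into -8.1 kcal/mol (plus 6.0 kcal/mol); the calculation at B3LYP-D3(BJ)/def2-TZVP has -8.4 kcal/mol; the difference, 0.3 kcal/mol, is inside the margin.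

How often such an estimate holds was counted on some computed cases of the class; for further cases it may hold less often.

On the same geometries the more reliable ωB97M-V/def2-TZVP gives this step a reaction energy of -17.3 kcal/mol.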